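`Fc1c(F)c(F)c([N:2]=[N+:7]=[N-:1])c(F)c1F.CC(=O)[C:9](C)=[CH2:6]`

Start where the forecaster started, everyone: the pentafluorophenyl group should pull electron density from N2 and from the whole azide. Put the step on the board and read it with me: `Fc1c(F)c(F)c([N:2]=[N+:7]=[N-:1])c(F)c1F.CC(=O)[C:9](C)=[CH2:6]>>CC(=O)[C@:9]1(C)[N:1]=[N:7][N:2](c2c(F)c(F)c(F)c(F)c2F)[CH2:6]1`. As drawn, from left to right, this step is a 1,3-dipolar cycloaddition of an azide to an alkene. Partner A is `[N-:1]=[N+:7]=[N:2]c1c(F)c(F)c(F)c(F)c1F`, which bears N1, N2 and N7, and partner B is `[CH2:6]=[C:9](C)C(C)=O`, which bears C6 and C9.

What can you read off the drawing before anybody computes a thing? The chain of nitrogens runs N2, N7, N1, and N2 carries the fluorinated ring, so N1 is the free end. In partner B the double bond joins C6 to C9. C6 is a plain methylene end, while C9 carries a methyl group and the acetyl group. Which bonds have to change? N2-C6 forms and N1-C9 forms, and the product holds a ring of five atoms. Count around that ring and you meet N1, N7, N2, C6 and C9. C6-C9 drops to a single bond, and N2-N7 drops to a single bond. In the product C9 still carries the methyl group and the acetyl group.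

Now put yourself in the forecaster's chair, with only these structures in front of you. What about the other partner? The acetyl group should pull electron density from the alkene as well. The forecaster reasoned that both partners would then be electron-poor and that the orbital match would be mediocre. What would that do to the barrier? It reasoned that such a match would push the barrier up. And the two new bonds, how long would they be at the transition state? The forecaster reasoned that the two groups on C9 would make approach to that carbon difficult. It expected the adjacent carbonyl to stabilize developing radical or anionic character at C9. N2 should reach the open methylene end C6 easily. The forecaster concluded that N2-C6 would be the shorter forming bond and that N1-C9 would be the longer. Both distances should still be well away from their final values. The forecaster pictured the ring as already on its way to closing. The forecaster concluded that the transition state would be central.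

Now let the calculation speak. Here the level is ωB97M-V/def2-TZVP//B3LYP-D3(BJ)/def2-SVP in the gas phase, energies are told in enthalpy and a barrier is measured from the complex of the two partners, save where something else is named.

What does it cost to bend the two molecules into their saddle-point shapes? The calculation assigns an electronic distortion energy of partner A of 19.7 kcal/mol at B3LYP-D3(BJ)/def2-SVP in the gas phase. Partner B carries an electronic distortion energy of partner B of 7.7 kcal/mol at B3LYP-D3(BJ)/def2-SVP in the gas phase. Once the distorted partners meet, there is an electronic interaction energy of -17.4 kcal/mol between the two distorted partners at the transition state at B3LYP-D3(BJ)/def2-SVP in the gas phase. Seen from the separated molecules, the step has a barrier that comes to 10.1 kcal/mol in electronic energy above the separated molecules at B3LYP-D3(BJ)/def2-SVP in the gas phase. The climb that concerns this class comes out as a barrier that comes to 23.5 kcal/mol in enthalpy above the complex of the two partners at ωB97M-V/def2-TZVP//B3LYP-D3(BJ)/def2-SVP in the gas phase. The blind forecast of 23.0 kcal/mol for the barrier in enthalpy above the complex of the two partners at ωB97M-V/def2-TZVP//B3LYP-D3(BJ)/def2-SVP in the gas phase lies 0.5 kcal/mol under the calculated value and counts as a hit. Beyond the saddle point lies the product, with a reaction energy of -19.8 kcal/mol in enthalpy between the minima at the two ends of the path at ωB97M-V/def2-TZVP//B3LYP-D3(BJ)/def2-SVP in the gas phase.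

Along the path the bonds change in one stage. What does the structure at the top look like? The optimised geometry has an N2-C6 distance of 2.09 Å at the transition state. The forecast of 2.15 Å for N2-C6 is 0.06 Å longer than the calculated value and counts as a hit. Turn to the other new bond, where you find an N1-C9 distance of 2.23 Å. The forecast of 2.32 Å for N1-C9 is 0.09 Å longer than the calculated value and counts as a hit. N1-C9 at the transition state, 2.23 Å, is longer than N2-C6, 2.09 Å. Compare the finished ring, which has an N2-C6 distance of 1.47 Å at the product end of the path and an N1-C9 distance of 1.50 Å.

For the next question you need a yardstick: charges are IAO charges and bond orders are Wiberg bond orders in the IAO basis, at B3LYP-D3(BJ)/def2-SVP. At the saddle point the two new bonds show N2-C6 with a bond order of 0.35 at the transition state and N1-C9 with a bond order of 0.30. Among the bonds already there you find N2-N7 with a bond order of 1.36, C6-C9 with a bond order of 1.48 and N1-N7 with a bond order of 2.13. Between the molecules, partner A has taken up 0.04 e of charge at the transition state, and partner B has given up 0.04 e of charge at the transition state. How far along is all this? N2-C6 has covered 37% of the way to its product bond order at the transition state, and N1-C9 has covered 31% of the way to its product bond order. On average the two forming bonds stand at 34% of their change in bond order. The blind forecast that the transition state would be central does not hold: the transition state is early.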